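A: Look at `N#[C:6][CH2:1]/[C:4](O)=[N:7]/N`. C1 is a methylene carbon. On one side it carries the cyano group through C6, and on the other it is bonded to C4. C4 bears a hydroxy group and a double bond to N7, and N7 carries an amino group.

B: So C1 sits between two groups. Which bonds can change around it?

A: The calculations hold two channels, and C1-C6 breaks in both. Here is channel 1: `N/N=C(\O)[CH2:1][C:6]#[N:5]>>N/N=C(\O)[CH2:1][N+:5]#[C-:6]`. C1-N5 forms and C1-C6 breaks. In the reactant C1 is bonded to the cyano carbon; in this product it is bonded to the cyano nitrogen. N5 then has a formal positive charge and C6, now terminal, has a formal negative one.

B: And the other channel?

A: Here is channel 2: `N#[C:6][CH2:1]/[C:4](O)=[N:7]/N>>N#[C:6][N:7](N)[C:4](O)=[CH2:1]`. N7-C6 forms and C1-C6 breaks. C1-C4 rises to a double bond, and C4-N7 drops to a single bond. In this product N7 carries both the amino group and the cyano group, and C1 is a terminal methylene carbon double-bonded to C4.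

B: Does any hydrogen change places?

A: None does. C1 has two hydrogens in the reactant and in both products, and the hydroxy group and the amino group stay as drawn.

B: What would one expect from the structures alone?

A: The forecaster reasoned that the product of channel 1 would be much less stable than the reactant. It expected the transition state to inherit that penalty. The forecaster pictured a three-centre arrangement with very poor overlap at that saddle point. For channel 2 the forecaster thought that the lone pair on N7 could begin to bond to C6. It judged the cyano carbon to be a good acceptor for that lone pair. The forecaster judged that the four-membered arrangement would be far easier to reach than the three-centre one. The forecaster expected that channel 2 would have the lower barrier. It guessed a figure for the gap as well. What follows is electronic energy at B3LYP-D3/TZVP in the gas phase wherever nothing else is named, with each barrier counted from the reactant as the data set optimised it on its own. The energies are the RGD1 data set's own, at B3LYP-D3/TZVP; the set assigned each saddle point to its reaction with a trained classifier and reports no path followed from any of them at a DFT level; bond orders and charges are ours, at B3LYP-D3(BJ)/def2-SVP on the data set's geometries. Concerning the two barriers, the blind forecast that channel 2 would have the lower barrier does not hold: the barrier in electronic energy at B3LYP-D3/TZVP in the gas phase (above the reactant as the data set optimised it on its own) on channel 1, 61.7 kcal/mol, is lower than that on channel 2, 65.5 kcal/mol. The blind forecast of 13.0 kcal/mol for the gap by which channel 2 would lie below the other, both barriers taken in electronic energy at B3LYP-D3/TZVP in the gas phase (above the reactant as the data set optimised it on its own), came out 16.8 kcal/mol too large.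

B: How do the two channels stand side by side?

A: Set next to each other, the barrier in electronic energy at B3LYP-D3/TZVP in the gas phase (above the reactant as the data set optimised it on its own) of channel 2 lies 3.8 kcal/mol above that of channel 1. Channel 1 has the lower barrier of the two channels told here.

B: What about the two products?

A: Taking the overall energies of the two reactions, the reaction energy in electronic energy at B3LYP-D3/TZVP in the gas phase (between the molecules of the two sides, each as the data set optimised it on its own) on channel 1, 21.6 kcal/mol, and that on channel 2, 22.3 kcal/mol, are about the same.

B: Now the saddle points. How far has each changing bond come?

A: The bond orders are of Wiberg's kind, in the IAO basis and the charges are IAO charges, at B3LYP-D3(BJ)/def2-SVP on the data set's geometries. Taking channel 1, C1-N5 has made 45% of its change in bond order at the transition state of channel 1, and C1-C6 has made 52% of its change in bond order. The transition state of channel 1 is central.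

B: And channel 2?

A: At the transition state of channel 2 the reacting atoms form a ring of four atoms. Within that ring, N7-C6 has made 72% of its change in bond order at the transition state of channel 2, and C1-C6 has made 52% of its change in bond order. The transition state of channel 2 is late.

B: What about the bond that breaks in both channels?

A: On that shared bond, the share of its change in bond order that C1-C6 has made at the transition state of channel 1, 52%, and that at the transition state of channel 2, 52%, are about the same.

B: Then look at the atoms. What do the charges show at the two saddle points?

A: Beginning with the cyano carbon, the charge on C6 at the transition state of channel 2, 0.12 e, is more positive than that at the transition state of channel 1, -0.06 e. At the methylene carbon, the charge on C1 at the transition state of channel 2, -0.44 e, is more negative than that at the transition state of channel 1, -0.15 e.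

B: Does the charge on C1 at the transition state go along with the barrier in this pair?

A: In this pair the lower barrier in electronic energy at B3LYP-D3/TZVP in the gas phase goes with the less negative charge on C1 at the transition state.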